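Start with what you can read off the drawing, the groups on and next to the reacting atoms: `CC[C:9](CC=O)([CH2:6]C)[S@:2](C)=[O:5]>>CC/[C:9](CC=O)=[CH:6]/C.C[S:2][OH:5]`. The step drawn here, read from left to right, is a sulfoxide syn elimination. What sits on C9? You find an ethyl group, a methylene that links it to an aldehyde group, the sulfur S2, and C6, which is the methylene carbon of another ethyl group. And on S2? It bears a methyl group and the oxygen O5, and it is drawn as a stereocentre. C6 holds H6, the hydrogen that matters here, next to its methyl group. Which bonds change? C9-S2 breaks. H6 passes from C6 to O5, so H6-C6 breaks and H6-O5 forms. C6-C9 rises to a double bond, and S2-O5 drops to a single bond. What comes out? You get two molecules. One is `C/[CH:6]=[C:9](/CC)CC=O`, an aldehyde in which the alkene carbon C9 bears the ethyl group and the methylene of the aldehyde arm, while the alkene carbon C6 bears the methyl group. The other is `C[S:2][OH:5]`, methanesulfenic acid, in which the former H6 stands on O5. Barriers are heights above the reactant at its lowest located minimum; the structures are the gas-phase ones throughout, and a solvent model is laid on them in single-point calculations; all barriers rest on electronic energies from B3LYP-D3(BJ)/def2-SVP. The barrier of this step is 21.5 kcal/mol in the gas phase, 22.7 kcal/mol in a conductor-like polarizable continuum model of toluene; that makes a shift of +1.2 kcal/mol. Looking at all 127 counted steps of this class, a median shift of +1.1 kcal/mol is found, and a span of +0.4 kcal/mol to +1.6 kcal/mol for eight of ten; this step is not one of the counted; it lies within that span. With a further step of the class in view, its barrier in the gas phase plus 1.1 kcal/mol stands for the one in the conductor-like model of toluene; the margin on that is 0.7 kcal/mol, the farthest that the span runs from its median; what the margin covers is the shift's spread among the counted steps, not a model's error; at 0.7 kcal/mol the margin is over half of the median's 1.1 kcal/mol: the rule says which way the barrier shifts rather than how far. Taking this step as the case, 21.5 kcal/mol plus 1.1 kcal/mol is 22.6 kcal/mol; in the conductor-like model of toluene the calculation finds 22.7 kcal/mol, so that 0.1 kcal/mol lies between the two, inside the margin; the barrier in the gas phase, left as it is, lies 1.2 kcal/mol from the value computed in the conductor-like model of toluene. With the geometries unchanged, a better level, ωB97M-V/def2-TZVP, gives this step a gas-phase barrier of 33.5 kcal/mol.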